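`FC(F)(F)[C:5]#[N+:7][O-:1].C[C:8](C(F)(F)F)=[O:6]`

Note to self, start from the groups. C5, the carbon of the nitrile oxide, carries a trifluoromethyl group and is otherwise bonded only to N7. Its partner is a ketone: the carbonyl carbon C8 carries a methyl group and a trifluoromethyl group, and O6 is the carbonyl oxygen. So each of the two carbons that react has a trifluoromethyl group directly on it, and C8 has a methyl group beside it. With the labels on, the reaction is `FC(F)(F)[C:5]#[N+:7][O-:1].C[C:8](C(F)(F)F)=[O:6]>>C[C@:8]1(C(F)(F)F)[O:1][N:7]=[C:5](C(F)(F)F)[O:6]1`.

The step drawn here, read from left to right, is a 1,3-dipolar cycloaddition of a nitrile oxide to a carbonyl group.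

In the nitrile oxide the chain runs C5, N7, O1. C5-N7 is drawn as a triple bond, N7 has the formal plus charge and O1 the formal minus charge. The two ends of that chain, O1 and C5, are the atoms that bond to the ketone. O1 pairs with C8, and C5 pairs with O6, so two bonds form: O1-C8 and C5-O6. O6-C8 drops to a single bond. C5-N7 is drawn as a double bond in the product. O1-N7 is drawn single on both sides, so I give it no change of my own here. At the saddle point the reacting atoms O1, N7, C5, O6 and C8 form a ring of five atoms.

What is new in the product is the closed ring, with both ring oxygens on C8 and no formal charges left. C8 now bears four different substituents and is drawn with a defined configuration.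

In this class two molecules meet at the saddle point; level, geometries and harmonic frequencies: B3LYP-D3(BJ)/def2-SVP, gas phase; both barriers count from the separated molecules. The energy that vibrations keep at absolute zero, the zero-point energy, differs between starting point and saddle point: that difference is added. The barrier goes from 10.2 kcal/mol in electronic energy to 10.9 kcal/mol with zero-point energy: by +0.7 kcal/mol. Four in five of 47 counted reactions of the class show a correction from +0.7 kcal/mol to +1.7 kcal/mol, median +1.0 kcal/mol. A margin of 0.7 kcal/mol around the electronic barrier plus 1.0 kcal/mol took in at least four in five of these reactions: keep it for a further reaction. For this reaction the sum is 11.2 kcal/mol, the computed barrier 10.9 kcal/mol: a gap of 0.3 kcal/mol, inside the margin.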